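`C[Si](C)(C)C[C@@H:5]1[CH:6]=[CH:7][CH2:2][S@@:3](=O)[O:8]1`

C2-S3 and C5-O8 are the bonds in question in `C[Si](C)(C)C[C@@H:5]1[CH:6]=[CH:7][CH2:2][S@@:3](=O)[O:8]1>>C[Si](C)(C)C/[CH:5]=[CH:6]\[CH:7]=[CH2:2].O=[S:3]=[O:8]`: what has to be broken, and what has to be made?

The step drawn here, read from left to right, is a retro-hetero-Diels-Alder loss of sulfur dioxide from a sultine to a diene.

What is the reactant? It is a six-membered ring of C5, C6, C7, C2, S3 and O8. S3 stands between C2, a methylene carbon, and the ring oxygen O8; it carries a second oxygen outside the ring, doubly bonded, and it is a stereocentre. C5 is the other stereocentre: it bears one hydrogen and a trimethylsilylmethyl group, whose silicon stands one carbon away from the ring. C6 and C7 are the alkene carbons of the ring, each with one hydrogen.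

What is broken? C2-S3 breaks, which parts the methylene carbon from sulfur. C5-O8 breaks, which parts the substituted carbon from the ring oxygen.

What is made? C2-C7 rises to a double bond, C6-C5 rises to a double bond, and C7-C6 drops to a single bond. O8-S3 rises to a double bond. The products are the open-chain diene `[CH2:2]=[CH:7]/[CH:6]=[CH:5]\C[Si](C)(C)C`, with C2 as its terminal methylene and the trimethylsilylmethyl group on C5 of a cis double bond, and sulfur dioxide, `O=[S:3]=[O:8]`, in which S3 bears both oxygens.

Both barriers count from the reactant at its lowest located minimum, at B3LYP-D3(BJ)/def2-SVP, with geometries and harmonic frequencies of that level, as an ideal gas at 298.15 K and 1 atm; in this class one molecule passes through the saddle point. The transition state computed for this step is the endo one. A Gibbs free energy of activation adds to the electronic barrier the changes in zero-point energy, thermal enthalpy and, times minus the temperature, entropy. In free energy the barrier of this step reads 20.8 kcal/mol, in electronic energy 22.1 kcal/mol: they differ by the correction, -1.3 kcal/mol. In the 324 steps counted for this class the median correction is -1.9 kcal/mol, four in five from -2.3 kcal/mol to -1.2 kcal/mol; this step's correction lies inside that range. To estimate a further step of this class, take 1.9 kcal/mol off its electronic barrier and expect to be within 0.7 kcal/mol, as for at least four in five counted steps. 22.1 kcal/mol less 1.9 kcal/mol leaves 20.2 kcal/mol; computed: 20.8 kcal/mol; the gap, 0.6 kcal/mol, lies inside the margin.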